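Bonds to make and lose in `CC(=O)[N-:4][N+:1](C)=[CH2:2].COC(=O)O[CH:6]=[CH2:7]>>COC(=O)O[C@H:6]1[N:4](C(C)=O)[N:1](C)[CH2:2][CH2:7]1`: C2-C7 forms, N4-C6 forms, C2-N1 drops to a single bond, C7-C6 drops to a single bond. The step drawn here, read from left to right, is a 1,3-dipolar cycloaddition of an azomethine imine to an alkene. Left side, two molecules. The azomethine imine `CC(=O)[N-:4][N+:1](C)=[CH2:2]` is a three-atom chain running C2, N1, N4. C2 is a bare methylene end. N1 carries the formal positive charge and a methyl group. N4 carries the formal negative charge and an acetyl group. The alkene `COC(=O)O[CH:6]=[CH2:7]` has a methoxycarbonyloxy group on C6, attached through oxygen, and C7 is its bare methylene end. Right side, one molecule: `COC(=O)O[C@H:6]1[N:4](C(C)=O)[N:1](C)[CH2:2][CH2:7]1`, with a five-membered ring made of C6, N4, N1, C2 and C7. Both formal charges are gone there, and N1 and N4 are neutral ring nitrogens. Pairing to remember: C2-C7 joins methylene end to methylene end, and N4-C6 puts a nitrogen and an oxygen on one carbon. C6 becomes a stereocentre, drawn with one configuration on the right; the left side has no stereocentre. In this class two molecules become one; the level is B3LYP-D3(BJ)/def2-SVP in the gas phase, for geometries and harmonic frequencies too; both reaction energies are taken between the separate, relaxed molecules of the two sides, the reactant side's energy being taken off the product side's. This step's reaction energy is -49.5 kcal/mol in electronic energy and -44.8 kcal/mol with zero-point energy: a correction of +4.7 kcal/mol. Zero-point energy is what vibrations hold even at absolute zero; two molecules end as one, so free motion has turned into further vibrations, and the product side holds more zero-point energy. Class aside, over 22,029 computed steps in which two molecules become one, none larger than 28 non-hydrogen atoms, the corrections have their median at +4.5 kcal/mol; +3.4 kcal/mol to +5.6 kcal/mol holds four in five; so a step of no known class is estimated by its electronic reaction energy plus 4.5 kcal/mol, with 1.1 kcal/mol as the margin. That count is mostly of cycloadditions, though, and a whole class of any kind can lie outside its margin. For the 238 steps counted in this class alone the correction has a median of +4.7 kcal/mol and spans +4.3 kcal/mol to +5.1 kcal/mol in four cases of five; the step told here stands inside that range. For a further step of the class: add 4.7 kcal/mol to its electronic reaction energy to obtain the one with zero-point energy; margin 0.4 kcal/mol, as far as that range reaches from the median; what the margin covers is the correction's spread, not the error of a reaction energy. The coarser rule, worked on this step, gives -45.0 kcal/mol where the calculation has -44.8 kcal/mol: 0.2 kcal/mol apart, inside the coarser rule's margin of 1.1 kcal/mol. The class's rule on this step: -49.5 kcal/mol plus 4.7 kcal/mol gives -44.8 kcal/mol, which is the computed value to the tenth; of the two the class's rule lands nearer.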